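`C/[N:9]=[N+:7](/C)[O-:6].[CH:5]#[CH:3]`

Both members hold the same three-atom unit. N9 is double-bonded to N7, and N7 carries O6; N7 bears a formal positive charge and O6 a formal negative one. N7 also carries a methyl group in each member. The one difference stands on N9: a methyl group in `C/[N:9]=[N+:7](/C)[O-:6]` and a phenyl group in `C/[N+]([O-])=N/c1ccccc1`. The partner in both is acetylene, `[CH:5]#[CH:3]`, with its triple bond C5-C3.

Two bonds form, N9-C5 and O6-C3, and the five-membered rings of `CN1C=CON1C` and `CN1OC=CN1c1ccccc1` close. The varied group sits directly on an atom that gains a bond.

What should that group do to the barrier? The forecaster reasoned that a methyl group on N9 would leave the frontier orbitals of the dipole essentially unperturbed. It reasoned that a phenyl group would conjugate with the nitrogen-nitrogen double bond and stabilise the starting material. It expected part of that stabilisation to be paid back on the way to the transition state. The forecaster mistakenly took both frontier orbitals of the phenyl dipole to be lowered (conjugation with phenyl lowers the LUMO but raises the HOMO), and so thought that they would interact less strongly with those of acetylene. It argued that acetylene could offer no polar match to make up for this. The forecaster concluded that the methyl member would have the lower barrier, and it guessed a size for the gap between the two.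

Barriers are counted from the separated molecules; unless something else is named they are given in electronic energy, in the gas phase, at ωB97M-V/def2-TZVP//B3LYP-D3(BJ)/def2-SVP. The blind forecast that the methyl member would have the lower barrier does not hold: the barrier in electronic energy above the separated molecules at ωB97M-V/def2-TZVP//B3LYP-D3(BJ)/def2-SVP in the gas phase for the methyl member, 27.5 kcal/mol, is higher than that for the phenyl member, 25.4 kcal/mol. On the size of the gap, the blind forecast of 2.0 kcal/mol for the gap by which the methyl member would lie below the other, both barriers taken in electronic energy above the separated molecules at ωB97M-V/def2-TZVP//B3LYP-D3(BJ)/def2-SVP in the gas phase, came out 4.1 kcal/mol too large. Read from one member to the other, the barrier in electronic energy above the separated molecules at ωB97M-V/def2-TZVP//B3LYP-D3(BJ)/def2-SVP in the gas phase of the phenyl member lies 2.1 kcal/mol below that of the methyl member.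

For the bonds, bond orders are Wiberg bond orders in the IAO basis, at B3LYP-D3(BJ)/def2-SVP. How far has each forming bond come at the saddle point? The bond to ask about is N9-C5, on the atom that carries the changed group. Its partner is O6-C3. At the transition state of the methyl member, N9-C5 and O6-C3 are about equally far along. O6-C3 and N9-C5 are about equally far along at the transition state of the phenyl member. Set side by side, the two members are about the same in the mean share of their change in bond order that the two forming bonds have made, the share of its change in bond order that N9-C5 has made, the share of its change in bond order that O6-C3 has made and the synchronicity, all at the transition state. Along the path, the transition state is early in both members.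

Where does the step end? In each product ring N9 is bonded to C5 and O6 to C3, C5 is joined to C3 by a double bond, and N9-N7 has dropped to a single bond. The reaction energy in electronic energy between the separate, relaxed molecules of the two sides at ωB97M-V/def2-TZVP//B3LYP-D3(BJ)/def2-SVP in the gas phase for the methyl member, -32.7 kcal/mol, is higher than that for the phenyl member, -35.1 kcal/mol.

And the pair of barriers at the level that gave the geometries? The barrier in electronic energy above the separated molecules at B3LYP-D3(BJ)/def2-SVP in the gas phase for the methyl member, 22.4 kcal/mol, is higher than that for the phenyl member, 21.3 kcal/mol.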